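For the step `C/[N:5]=[N+:4](\C)[N-:7]C(=O)CC#N.N#CC[C:6]#[CH:1]>>C[N:5]1[N:4](C)[N:7](C(=O)CC#N)[C:6](CC#N)=[CH:1]1`, which bonds change, and how high is its barrier?

N5-C1 and N7-C6 have to be made, and these two new bonds are what join the reactants. No bond has to break outright. N5-N4 drops to a single bond, and C1-C6 drops to a double bond. N4-N7 is drawn as a single bond on both sides.

The structures show how this comes about. The first reactant, `C/[N:5]=[N+:4](\C)[N-:7]C(=O)CC#N`, is an open chain of three nitrogens. N4 stands in the middle, bears a methyl group and carries the formal positive charge. N5 at one end bears the second methyl group and is double-bonded to N4. N7 at the other end carries the formal negative charge and the cyanoacetyl group, a carbonyl joined through a methylene to a cyano group. The second reactant, `[CH:1]#[C:6]CC#N`, is a terminal alkyne: C1 bears the hydrogen and C6 bears the cyanomethyl group.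

The ends of the chain are the atoms that meet the alkyne. N5 bonds to C1, the carbon with the hydrogen, and N7 bonds to C6, the carbon with the cyanomethyl group. In the product, `C[N:5]1[CH:1]=[C:6](CC#N)[N:7](C(=O)CC#N)[N:4]1C`, N5, N4, N7, C6 and C1 make a ring of five atoms as drawn. Each of the three nitrogens now has three single bonds, and the formal charges of the chain are gone. C1-C6 is the one double bond in the ring. Both methyl groups, the cyanoacetyl group and the cyanomethyl group stay on the atoms that held them in the reactants, and neither cyano group nor the carbonyl takes part in the bond changes.

Energies are electronic, at B3LYP-D3(BJ)/def2-SVP; the barrier is counted from the complex of the two partners; each number in a solvent rests on single points at the gas-phase geometries and is set against the gas phase; 0.5 kcal/mol or less counts as about the same. At the saddle point the reacting atoms N5, N4, N7, C6 and C1 form a ring of five atoms. The calculation finds a barrier of 15.0 kcal/mol in the gas phase for this step. In acetonitrile the conductor-like model raises the barrier by 0.4 kcal/mol and SMD raises it by 0.4 kcal/mol: both count as about the same as in the gas phase. In toluene the conductor-like model raises the barrier by 0.2 kcal/mol and SMD lowers it by 0.1 kcal/mol: both count as about the same as in the gas phase. Acetonitrile and toluene leave the barrier about where the other does, 0.2 kcal/mol apart, both in the conductor-like model. By charge is meant the IAO charge. The labelled atoms are N5, N4 and N7 of the nitrogen chain and C6 and C1 of the alkyne; at them N5-C1 and N7-C6 form, N5-N4 drops to a single bond and C1-C6 drops to a double bond. At the transition state the labelled atoms bear 0.27 e less charge, signs aside, than at the reactant end of the path. Of every 100 steps computed alike whose labelled atoms bear over 0.10 e less charge, signs aside, at the transition state, acetonitrile in the conductor-like model lowers the barrier in 31, leaves it about the same in 35 and raises it in 34: this step is one of the 35 with about the same barrier; in SMD acetonitrile leaves this step's barrier about the same.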